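`O=c1o[cH:7][cH:1][cH:9][c:4]1C(F)(F)F.CN(C)C(=O)[C:3]#[CH:8]`

In the pyrone ring, C4 carries the trifluoromethyl group and is bonded to the lactone carbonyl carbon, while C7 is bonded to the ring oxygen. C1 and C9 link these two atoms on the other side of the six-membered ring. In the alkyne, C3 carries the dimethylamide group and C8 carries a hydrogen. The step as drawn is `O=c1o[cH:7][cH:1][cH:9][c:4]1C(F)(F)F.CN(C)C(=O)[C:3]#[CH:8]>>CN(C)C(=O)[C:3]1=[CH:8][C@@:4]2(C(F)(F)F)C(=O)O[C@@H:7]1[CH:1]=[CH:9]2`. The step drawn here, read from left to right, is a Diels-Alder reaction of a 2-pyrone with an alkyne. Two bonds form, C4-C8 and C7-C3. In the product, C4 and C7 are linked three ways: through the lactone unit, through C9 and C1, and through C8 and C3. As drawn, C9-C1 rises to a double bond. C4-C9 drops to a single bond, C1-C7 drops to a single bond, and C3-C8 drops from a triple to a double bond.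

The forecaster reasoned that both new bonds would close at once through a single transition state, so the path should run in one stage. The forecaster judged that the lactone carbonyl and the trifluoromethyl group would leave the diene electron poor, and it judged the alkyne with its amide carbonyl to be electron poor as well. It concluded that neither partner would be strongly activated toward the other, and it expected the barrier above the complex to show this. The forecaster mistook C7 for the most nucleophilic end of the diene because of the ring oxygen beside it, though that oxygen in fact donates toward the far end, C4, and C7 is the electrophilic end. It argued that C4 would be the awkward end, since it would have to become a quaternary centre. The forecaster inferred that C7-C3 should change ahead of C4-C8 along the path. The transition state should sit at a central position on the path, with both bonds partly formed.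

Unless something else is named, an energy here is an electronic energy at B3LYP-D3(BJ)/def2-SVP in the gas phase, and a barrier is counted from the complex of the two partners. Bond orders are Wiberg bond orders in the IAO basis. Taking C4-C8 and C7-C3 as the bonds to watch, at 3% of the stretch of the path in which the bonds change the electronic energy at B3LYP-D3(BJ)/def2-SVP in the gas phase is 16.6 kcal/mol above the complex of the two partners, with C4-C8 at 2.59 Å (bond order 0.06), C7-C3 at 2.64 Å (0.05).

Where along this stretch does the transition state lie? The transition state comes at 43% of the stretch of the path in which the bonds change. The blind forecast that the transition state would be central does not hold: judged by how far the bond changes have come at the transition state, 35% on average (under 40% early, over 60% late), the transition state is early; the per cent of the stretch says where it lies on the way, which is another measure.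

How far has each of C7-C3 and C4-C8 come at that point? At the transition state, C7-C3 and C4-C8 are about equally far along. For each bond separately, C7-C3 is half changed at 52% of the stretch of the path in which the bonds change, and C4-C8 is half changed at 54% of that stretch. Regarding the sequence of the two bonds, the blind forecast that C7-C3 would change before C4-C8 along the path stays open: the calculation does not settle it.

Two figures describe the climb to this saddle point. The calculation finds a 28.8 kcal/mol barrier in electronic energy above the complex of the two partners at ωB97M-V/def2-TZVP//B3LYP-D3(BJ)/def2-SVP in the gas phase. The path itself has a 27.9 kcal/mol barrier in electronic energy above the complex of the two partners at B3LYP-D3(BJ)/def2-SVP in the gas phase. The blind forecast of 27.0 kcal/mol for the barrier in electronic energy above the complex of the two partners at B3LYP-D3(BJ)/def2-SVP in the gas phase lies 0.9 kcal/mol under the calculated value and counts as a hit. On the form of the profile, the blind forecast that the path would run in one stage holds: the path runs in one stage.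

Then, for C4-C8 and C7-C3, at 73% of the stretch of the path in which the bonds change the electronic energy at B3LYP-D3(BJ)/def2-SVP in the gas phase is 10.4 kcal/mol above the complex of the two partners, with C4-C8 at 1.94 Å (bond order 0.72), C7-C3 at 1.80 Å (0.78). The point at 73% of that stretch is not the path's end: its energy stands 35.0 kcal/mol above the minimum at the product end of the path. The step has a reaction energy of -24.6 kcal/mol in electronic energy between the minima at the two ends of the path at B3LYP-D3(BJ)/def2-SVP in the gas phase.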